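`C=CC[N+:3](=[CH2:5])[O-:6].CC(=O)N[CH:1]=[CH2:2]`

Two bonds have to be made in this cycloaddition: C5-C1 forms and O6-C2 forms. No bond of either partner is broken outright. The reactants are `C=CC[N+:3](=[CH2:5])[O-:6]`, in which the methylene carbon C5 is doubly bonded to the positively charged N3 and the negatively charged O6 sits on the same nitrogen, and `CC(=O)N[CH:1]=[CH2:2]`, whose vinyl group C1-C2 carries the acetamido nitrogen on C1. The product is `C=CC[N:3]1[CH2:5][C@H:1](NC(C)=O)[CH2:2][O:6]1`, a five-membered ring that holds one nitrogen and one oxygen next to each other. In the drawn structures C5-N3 drops to a single bond, and C1-C2 drops to a single bond as well. The amide-bearing carbon C1 is joined to C5, and the unsubstituted end C2 is joined to O6, so the acetamido group ends up on the ring carbon that lies between two methylene groups. The allyl group on N3 takes no part in the bond changes. The case treated is the endo transition state.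

Three questions are open. How high is the barrier? Where on the path does the transition state lie? And how far has each of the two new bonds come at that place?

Two conventions are needed for what comes next. For the energies, the level is B3LYP-D3(BJ)/def2-SVP in the gas phase and the energies are given in electronic energy, unless something else is named; a barrier is counted from the complex of the two partners. For the bonds, the bond orders are of Wiberg's kind, in the IAO basis.

The path is entered at its reactant end, where the thing to look at is the pair of distances between the ends of the two partners: at 1% of the stretch of the path in which the bonds change the electronic energy at B3LYP-D3(BJ)/def2-SVP in the gas phase is 12.6 kcal/mol above the complex of the two partners, with C5-C1 at 2.76 Å (bond order 0.05), O6-C2 at 2.57 Å (0.05).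

As to the overall form of the profile, the path has a single stage. On the location of the saddle point, the transition state lies at 53% of the stretch of the path in which the bonds change. The geometry there is of interest for both contacts: at 53% of the stretch of the path in which the bonds change the electronic energy at B3LYP-D3(BJ)/def2-SVP in the gas phase is 26.4 kcal/mol above the complex of the two partners, with C5-C1 at 2.13 Å (bond order 0.43), O6-C2 at 2.06 Å (0.40). By the criterion of bond progress, judged by how far the bond changes have come, the transition state is central. For the comparison of the two new bonds, at the transition state, C5-C1 and O6-C2 are about equally far along.

The height of this saddle point is the quantity that the first question asked for. The optimised path has a barrier of 26.4 kcal/mol in electronic energy above the complex of the two partners at B3LYP-D3(BJ)/def2-SVP in the gas phase. A single-point evaluation on the same geometries yields a barrier of 27.6 kcal/mol in electronic energy above the complex of the two partners at ωB97M-V/def2-TZVP//B3LYP-D3(BJ)/def2-SVP in the gas phase.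

What remains is the product end of the path, where the ring atoms and the energy relative to the starting complex are to be inspected: at 99% of the stretch of the path in which the bonds change the electronic energy at B3LYP-D3(BJ)/def2-SVP in the gas phase is 3.0 kcal/mol below the complex of the two partners, with C5-C1 at 1.61 Å (bond order 0.92), O6-C2 at 1.57 Å (0.89).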